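`CN(C)C(=O)/[CH:9]=[CH:2]/CCCCCS(C)(=O)=O.C1[CH:4]=[CH:8][CH:5]=[CH:1]1.FC(F)(F)c1cc(NC(=S)NC2CCCCC2)cc(C(F)(F)F)c1`

A: In the drawing, C9 of the alkene carries the dimethylamide group, and C2 carries a chain of five methylene groups capped by a methyl sulfone group. C4 and C1 are the outer carbons of the diene in the cyclopentadiene, and an aryl cyclohexyl thiourea is also present: `CN(C)C(=O)/[CH:9]=[CH:2]/CCCCCS(C)(=O)=O.C1[CH:4]=[CH:8][CH:5]=[CH:1]1.FC(F)(F)c1cc(NC(=S)NC2CCCCC2)cc(C(F)(F)F)c1>>CN(C)C(=O)[C@H:9]1[C@H:2](CCCCCS(C)(=O)=O)[C@@H:4]2C[C@H:1]1[CH:5]=[CH:8]2.FC(F)(F)c1cc(NC(=S)NC2CCCCC2)cc(C(F)(F)F)c1`.

B: Which bonds change between the two sides?

A: C2-C4 and C9-C1 form. C9-C2, C4-C8 and C5-C1 drop to single bonds, and C8-C5 turns into a double bond. The aryl cyclohexyl thiourea appears on both sides as drawn.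

As drawn, the step is a Diels-Alder reaction of an unsaturated carbonyl compound with a thiourea beside it.

B: What would one expect from the structures?

A: The forecaster reasoned that nitrogen donation would blunt the carbonyl's pull on the alkene. It reasoned that the chain on C2 would add electron donation, and that the alkene would be a fairly poor partner. The forecaster expected the thiourea to bind the amide oxygen through its two nitrogen-hydrogen groups. It expected this binding to recover only part of the activation.

B: And the two forming bonds?

A: The forecaster reasoned that C2 would be the electrophilic end of the polarized alkene, with the largest acceptor orbital coefficient. It expected C2-C4 to be the shorter bond at the saddle point, and C9-C1 should be the longer one.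

B: What does the saddle point look like?

A: The computed structure has lengths of 2.06 Å for C2-C4 and 2.37 Å for C9-C1 at the saddle point. The forecast of 2.12 Å for C2-C4 turned out 0.06 Å too long. The guess of 2.38 Å for C9-C1 proved 0.01 Å too long.

B: What else describes that structure?

A: Bond orders are of Wiberg's kind, by GFN2-xTB. The two forming bonds show a bond order of 0.41 for C2-C4 at the transition state and a bond order of 0.24 for C9-C1. The alkene bond shows a bond order of 1.44 for C9-C2. Within the diene unit there are a bond order of 1.42 for C4-C8, a bond order of 1.40 for C8-C5 and a bond order of 1.51 for C5-C1.

B: How high does the barrier lie?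

A: The origin of both energies and geometries is a neural network potential named OrbMol v2. The potential approximates ωB97M-V with def2-TZVPD. A small network taught on related steps at the potential's target DFT level corrected both geometries and energies. The zero is the reactant-side minimum, with gas-phase electronic energy; at the reactant end the molecules lie together as a single complex. The calculation finds a barrier that comes to 19.9 kcal/mol. The blind guess of 23.0 kcal/mol for the barrier ended up 3.1 kcal/mol too high. The start is one located arrangement of the partners, in one conformer, which need not be the lowest.

B: Where does the step finish?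

A: The two new bonds appear with a C2-C4 length of 1.56 Å at the product end and a C9-C1 distance of 1.57 Å at the path's product end. The step closes with a reaction energy of -21.5 kcal/mol from one end of the path to the other, where the products lie together as one complex. A hydrogen bond that is not drawn joins a hydrogen on nitrogen of the aryl cyclohexyl thiourea to a carbonyl oxygen at all three points. The drawing leaves out a hydrogen bond from another hydrogen on nitrogen of the aryl cyclohexyl thiourea to a carbonyl oxygen, present at all three points. The carbonyl group on the alkene lies under the diene (endo), and the other approach is not told here.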